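In `CC[S@@:4]([CH2:7][CH:3]=[CH2:1])=[O:5]>>CC[S:4][O:5][CH2:1][CH:3]=[CH2:7]`, C1-O5 forms. In the same step, C7-S4 breaks. As drawn, from left to right, this step is a [2,3]-sigmatropic rearrangement of an allylic sulfoxide or selenoxide (the Mislow-Evans type).

The reactant, `[CH2:1]=[CH:3][CH2:7][S@@:4](=[O:5])CC`, is a sulfoxide whose sulfur S4 carries three groups as drawn: the oxygen O5, an ethyl group and an allyl chain. O5 is bonded to S4 alone, by a drawn double bond. The chain is attached through its methylene carbon C7, which bears two hydrogens and is bonded to C3. C3 bears one hydrogen and is joined by the drawn double bond to C1, a terminal methylene carbon with two hydrogens. The allyl chain carries no substituent on any of its three carbons. The ethyl group stays attached to S4 on both sides of the arrow, and its own bonds are untouched. The drawing gives S4 a defined configuration in the reactant.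

Three further bonds change their order in the same step: C3-C7 rises to a double bond, C1-C3 drops to a single bond, and S4-O5 drops to a single bond. At the saddle point the reacting atoms S4, O5, C1, C3 and C7 form a ring of five atoms.

The product, `[CH2:7]=[CH:3][CH2:1][O:5][S:4]CC`, is a sulfenate ester, drawn with no configuration at S4. New in it is the chain of single bonds that runs from S4 through O5 to C1. S4 now bears the ethyl group and O5, C1 bears O5 and two hydrogens, and C7 is the terminal methylene carbon of the new double bond.

Both barriers are electronic energies in the gas phase, counted from the reactant at its lowest located minimum, on geometries from B3LYP-D3(BJ)/def2-SVP. +6.7 kcal/mol: by so much this step's barrier moves from B3LYP-D3(BJ)/def2-SVP, 13.6 kcal/mol, to B3LYP-D3(BJ)/def2-TZVP, 20.3 kcal/mol. The 63 steps of its class computed alike show +5.6 kcal/mol in the median for that change, eight of ten between +2.4 kcal/mol and +6.9 kcal/mol: this step lies inside that span. The barrier at B3LYP-D3(BJ)/def2-SVP with the class's median added came within 3.2 kcal/mol of the barrier at B3LYP-D3(BJ)/def2-TZVP in eight of ten or more of these steps: allow for as much on a next step of the class. This step's own sum, 19.2 kcal/mol, misses its barrier at B3LYP-D3(BJ)/def2-TZVP by 1.1 kcal/mol: within the allowance; with nothing added the two barriers lie 6.7 kcal/mol apart; this step is itself among the 63 steps counted.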